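The aldehyde `C[CH:4]=O` carries on its carbonyl carbon C4 a methyl group, the oxygen and the formyl hydrogen H4. The alkene `CC(C)(N)[CH:5]=[CH2:6]` has a methylene end, C6, with a double bond to C5. C5 holds one hydrogen of its own and is joined to a quaternary carbon, which bears two methyl groups and the amino group. The step as drawn is `C[CH:4]=O.CC(C)(N)[CH:5]=[CH2:6]>>CC(C)(N)[CH2:5][CH2:6][C:4](C)=O`. Two bonds form, C6-C4 and C5-H4, and one breaks, C4-H4, while C5-C6 drops to a single bond. The oxygen stays doubly bonded to C4 on both sides of the arrow, and the amino group and the two methyl groups stand outside the bonds that change. In the transition state the reacting atoms C4, H4, C5 and C6 make up a ring of four atoms.

The forecaster reasoned that a four-centre addition of a carbon-hydrogen bond across a double bond would be thermally disfavoured. It expected H4 to migrate across a short diagonal while the two carbons approached, and it expected the orbitals to fall out of phase on the way. The forecaster argued that the carbonyl group on C4 would soften this cost a little, and it thought the amino-bearing carbon next to C5 would do nothing to lower it. The forecaster inferred its barrier from these costs. It reasoned that a strong carbon-carbon bond and a carbon-hydrogen bond would outweigh the lost formyl carbon-hydrogen bond and pi bond. The forecaster judged the step to be exothermic, and it reasoned that this would pull the transition state toward the reactant side. It concluded that the disfavoured four-centre geometry would keep the transition state central. The forecaster expected C4-H4 to lengthen first as C4 began to bond to C6, and it expected C5-H4 to complete only afterward. It concluded that the path would run in two stages, with C4-H4 changing before C5-H4.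

For the path that comes next, energies are given in electronic energy at B3LYP-D3(BJ)/def2-SVP in the gas phase, unless something else is named, and a barrier is counted from the complex of the two partners. For the bonds, bond orders are Wiberg bond orders in the IAO basis. The calculation can now be followed from the reactant end. Where do C6-C4, C5-H4 and C4-H4 stand near the start of the stretch in which they change? At 2% of the stretch of the path in which the bonds change the electronic energy at B3LYP-D3(BJ)/def2-SVP in the gas phase is 20.8 kcal/mol above the complex of the two partners, with C5-H4 at 2.15 Å (bond order 0.01), C6-C4 at 2.27 Å (0.14), C4-H4 at 1.11 Å (0.88). The next place to look is the top of the profile, where the same distances and bond orders can be read again. Where on the path does it lie? The transition state comes at 55% of the stretch of the path in which the bonds change. At 55% of the stretch of the path in which the bonds change the electronic energy at B3LYP-D3(BJ)/def2-SVP in the gas phase is 50.6 kcal/mol above the complex of the two partners, with C5-H4 at 1.67 Å (bond order 0.21), C6-C4 at 1.75 Å (0.64), C4-H4 at 1.23 Å (0.63). The point at 55% of that stretch is not the path's end: its energy stands 76.1 kcal/mol above the minimum at the product end of the path. The step as a whole has a reaction energy in electronic energy between the minima at the two ends of the path at B3LYP-D3(BJ)/def2-SVP in the gas phase that comes to -25.5 kcal/mol.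

How high is that saddle point? The saddle point carries a barrier in electronic energy above the complex of the two partners at B3LYP-D3(BJ)/def2-SVP in the gas phase that comes to 50.6 kcal/mol, and the calculation sets beside it a barrier in electronic energy above the complex of the two partners at ωB97M-V/def2-TZVP//B3LYP-D3(BJ)/def2-SVP in the gas phase that comes to 51.9 kcal/mol. On that height, the blind forecast of 60.0 kcal/mol for the barrier in electronic energy above the complex of the two partners at B3LYP-D3(BJ)/def2-SVP in the gas phase came out 9.4 kcal/mol too high. The position of the saddle point along the stretch is the next matter. The blind forecast that the transition state would be central does not hold: judged by how far the bond changes have come, the transition state is early. For the form of the path, the forecast that the path would run in two stages does not hold: the path runs in one stage.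

Do the bonds change together, or one after the other? The new carbon-carbon bond is the place to begin. Along the path C6-C4 changes before C5-H4, and along the path C4-H4 lags behind C6-C4. The saddle point itself can be read the same way. C6-C4 is further along than C5-H4 at the transition state, and at the transition state, C6-C4 is further along than C4-H4. A single mark for each bond locates these changes on the stretch. C6-C4 is half changed at 45% of the stretch of the path in which the bonds change, C4-H4 is half changed at 65% of that stretch, and C5-H4 is half changed at 67% of that stretch. Concerning the sequence at H4, the blind forecast that C4-H4 would change before C5-H4 along the path stays open: the calculation does not settle it.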